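The two reactants are both ketenes. In `CC=[C:2]=[O:6]` the reacting carbon C2 is the central carbon of the cumulated unit; it carries the oxygen O6 on one side and, on the other, a carbon that bears a methyl group. In `O=[C:5]=[CH:3][OH:7]` the central carbon is C5, joined to its own oxygen and to C3, and C3 bears the hydroxyl group made of O7 and H7. The product `C/C=[C:2](/[OH:6])[C:5](=O)[CH:3]=[O:7]` shows what has to happen. C5-C2 forms and links the two molecules. O6-H7 forms, O7-H7 breaks, and the hydrogen thereby passes from one oxygen to the other. C5-C3 drops to a single bond, C3-O7 rises to a double bond, and C2-O6 drops to a single bond. The reacting atoms H7, O7, C3, C5, C2 and O6 form a ring of six atoms at the transition state.

From the structures alone, the forecaster reasoned that the hydroxyl-bearing partner should act as an enol with C5 as its attacking carbon. It reasoned that C2 should be the point of attack, since O6 could take up the growing charge and then the hydrogen. The forecaster judged that the cumulated carbonyl at C5 and the methyl group near C2 should each temper the reactivity, and, mistakenly, that the loss of both cumulated units should cost energy, whereas losing such high-energy units normally releases energy. The carbon-carbon bond was expected to begin its change ahead of the hydrogen transfer. Within that transfer, the forecaster thought that O6-H7 would start to form before O7-H7 stretched, because the hydrogen should already be directed toward O6 in the complex. The path was therefore expected to run in two stages through one saddle point, and that saddle point was expected to be central.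

Two conventions are needed to follow the path: barriers are counted from the complex of the two partners; unless something else is named they are given in electronic energy, in the gas phase, at B3LYP-D3(BJ)/def2-SVP; the bond orders are of Wiberg's kind, in the IAO basis.

What to look at on the way up is the distance between the two central carbons and the position of H7 between its two oxygens: 23% into the stretch of the path in which the bonds change, the electronic energy at B3LYP-D3(BJ)/def2-SVP in the gas phase stands at 13.7 kcal/mol above the complex of the two partners; C5-C2 is 2.28 Å long (bond order 0.13), O6-H7 is 1.67 Å long (0.11), O7-H7 is 0.99 Å long (0.74).

At the top of the path stands a 19.0 kcal/mol barrier in electronic energy above the complex of the two partners at B3LYP-D3(BJ)/def2-SVP in the gas phase. On the same geometries the second method yields a 25.6 kcal/mol barrier in electronic energy above the complex of the two partners at ωB97M-V/def2-TZVP//B3LYP-D3(BJ)/def2-SVP in the gas phase. As to the height, the blind forecast of 17.0 kcal/mol for the barrier in electronic energy above the complex of the two partners at B3LYP-D3(BJ)/def2-SVP in the gas phase was 2.0 kcal/mol too low, which counts as a hit. Concerning the place of the saddle point, the blind forecast that the transition state would be central does not hold: judged by how far the bond changes have come, the transition state is early.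

The next thing to inspect is the same three contacts at the product end of the stretch, where the hydrogen has its new partner: 100% into the stretch of the path in which the bonds change, the electronic energy at B3LYP-D3(BJ)/def2-SVP in the gas phase stands at 18.3 kcal/mol below the complex of the two partners; C5-C2 is 1.50 Å long (bond order 0.95), O6-H7 is 0.98 Å long (0.76), O7-H7 is 1.71 Å long (0.10).

There remains the question of how the two bonds to H7 relate in time. The blind forecast that O6-H7 would change before O7-H7 along the path does not hold: along the path O7-H7 and O6-H7 change together. For the path as a whole, the forecast that the path would run in two stages does not hold: along the path the bonds change in one stage.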